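In `[BH3-:7][NH3+:3].CC(C)[CH:8]=[O:1]>>[BH2:7][NH2:3].CC(C)[CH2:8][OH:1]`, the bonds that have to be made are H3-O1 and H7-C8, and those that have to be broken are H3-N3 and B7-H7. As drawn, from left to right, this step is a transfer of two hydrogens from an amine borane to a carbonyl group. On the left stand two molecules. The amine borane `[BH3-:7][NH3+:3]` joins B7, which bears three hydrogens including H7 and a formal negative charge, to N3, which bears three hydrogens including H3 and a formal positive charge. The aldehyde `CC(C)[CH:8]=[O:1]`, isobutyraldehyde, has the carbonyl carbon C8, which carries one hydrogen and an isopropyl group and is double-bonded to O1. On the right, aminoborane `[BH2:7][NH2:3]` has two hydrogens on B7 and two on N3, and neither atom carries a formal charge. The alcohol `CC(C)[CH2:8][OH:1]`, isobutyl alcohol, has two hydrogens on C8, one of them H7, and carries the former H3 on O1. C8-O1 drops to a single bond. Both levels are run on one set of geometries, from B3LYP-D3(BJ)/def2-SVP; by reaction energy is meant the difference between the separate, relaxed molecules of the two sides; the comparison is of electronic energies in the gas phase. The reaction energy of this step is -25.4 kcal/mol at M06-2X/def2-TZVP, -23.0 kcal/mol at ωB97M-V/def2-TZVP: the reaction energy shifts by +2.4 kcal/mol. Among the 296 steps counted for this class, the median shift is +2.3 kcal/mol and eight of ten fall between +2.0 kcal/mol and +2.7 kcal/mol; this step is among those counted and lies inside that span. For a further step of this class, the class's rule gives its reaction energy at ωB97M-V/def2-TZVP as the one at M06-2X/def2-TZVP plus 2.3 kcal/mol, with a margin of 0.4 kcal/mol, that span's farthest reach from its median; the margin is on the shift between the two levels alone, not on how accurate either level is. Applied to this step, the rule turns -25.4 kcal/mol into -23.1 kcal/mol (plus 2.3 kcal/mol); at ωB97M-V/def2-TZVP the calculation gives -23.0 kcal/mol, a gap of 0.1 kcal/mol, inside the margin.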